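The forecaster thought at once of a single step on seeing `[nH]1c2c(nccn2)c(c1-c1ccc(cc1)OC)C[CH:6]=[CH2:9].Fc1ccc(cc1)[C:8]#[N+:5][O-:7]>>c1nc2[nH]c(-c3ccc(OC)cc3)c(C[C@@H:6]3[CH2:9][C:8](c4ccc(cc4)F)=[N:5][O:7]3)c2nc1`. The forecaster was given the structures, the bonds that change, the method and the questions, and no number. This is a cycloaddition of a nitrile oxide to a terminal alkene. The product carries a five-membered ring that holds a nitrogen and an oxygen side by side, and the fluorophenyl group stands on the ring carbon bonded to that nitrogen. C9-C8 and C6-O7 are the new bonds that close this ring. A methylene group joins C6 to the fused ring system.

The forecaster reasoned that both new bonds should form in that one step, though at unequal rates. The forecaster judged the alkene to be unactivated, since the methylene link would insulate it from the fused rings. The forecaster expected the alkyl substituent to add only slightly to its reactivity. The forecaster reasoned that a nitrile oxide is a high-energy, reactive dipole, and that this should keep the barrier down. Some conjugation in the dipole would have to be given up as it bends at C8 and N5. A simple alkene would set the reference for the electronic barrier. The forecaster expected this large, polarisable substrate to do somewhat better, because the fluorophenyl ring might make dispersive contact with the fused rings or the methoxyphenyl ring at the saddle point. That contact should lower the electronic barrier, with no entropy or zero-point term to offset it. The forecaster reasoned next that the largest orbital overlap lies between C8 and the terminal C9, which should make C9-C8 the bond that forms more readily. The forecaster expected C6-O7 to be the longer bond at the transition state, since the substituted C6 should stand further from O7.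

A neural network potential named OrbMol v2 supplied both energies and geometries. The potential was fitted to ωB97M-V with def2-TZVPD. Geometries and energies both include a correction from a small network taught on related steps at the potential's target DFT level. The scale is gas-phase electronic energy, from the separate molecules. The calculation arrives at an 8.1 kcal/mol barrier. The blind forecast of 9.0 kcal/mol for the barrier proved 0.9 kcal/mol too high. For the step as a whole it records a -57.9 kcal/mol reaction energy between the separated, relaxed molecules of both sides. One initial conformer lies behind the barrier.

Next, the bonds at the transition state. GFN2-xTB provided charges and Wiberg bond orders. The two new bonds stand at a bond order of 0.25 for C9-C8 at the transition state and a bond order of 0.16 for C6-O7. Inside the alkene and the dipole, the same structure carries a bond order of 1.72 for C9-C6, a bond order of 2.07 for C8-N5 and a bond order of 1.37 for N5-O7. Across the two molecules, the substrate has given up electron density at the saddle point, and the fluorophenyl nitrile oxide has taken up electron density at the saddle point.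

Now the carbon-carbon distance. The product shows C9-C8 measuring 1.51 Å at the product end of the path, and the saddle point shows a C9-C8 distance of 2.18 Å at the transition state. The guess of 2.25 Å for C9-C8 turned out 0.07 Å too long. For the carbon-oxygen contact, the optimised structures show C6-O7 measuring 1.45 Å at the product end of the path and C6-O7 at 2.35 Å at the saddle point. The forecast of 2.47 Å for C6-O7 proved 0.12 Å too long.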